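`[H]/[C-:1]=[N+:2](\O)C(=C)N.C=[CH2:3]`

Question: how high is the barrier for the insertion of C1 into the C3-H3 bond, and what does its transition state look like?

The forecaster could see the drawn structures, the list of bonds that change, and the kind of answer wanted. It could see no energy, no distance and no bond order from the calculation. The whole step is `[H]/[C-:1]=[N+:2](\O)C(=C)N.C=[CH2:3]>>C=C(N)[N:2](O)[CH2:1][CH:3]=C`. In it, partner A is `[H]/[C-:1]=[N+:2](\O)C(=C)N`, which bears C1 and N2, and partner B is `C=[CH2:3]`, which bears C3 and H3. As drawn, C1 carries a formal negative charge and a hydrogen atom, and N2 carries a formal positive charge, a hydroxyl group and a carbon substituent that bears an amino group and a methylene end. In the step C1-H3 forms, C1-C3 forms and C3-H3 breaks, and these three atoms make up the three-membered ring of the transition state.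

The forecaster reasoned that C1 behaves as a nitrogen-stabilised singlet carbene with a strongly nucleophilic lone pair. It thought that donation from N2 would fill the orbital that a free carbene keeps empty, and that the substituents on N2 would damp it further. The forecaster concluded that such a carbon should have lost the electrophilic character that lets a carbene attack a bond to hydrogen cheaply. The forecaster judged the vinylic bond of a plain alkene to be strong and poorly polarised, so it expected a barrier above that of a reactive carbene. On the geometry, the forecaster pictured the lone pair of the carbon reaching for the hydrogen. It therefore expected the new bond to hydrogen to be fairly short at the saddle point, while the new bond between the carbons would still be long. The forecaster argued that breaking a strong bond with a weak electrophile should push the saddle point toward the product side.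

Now the calculation, geometry before energy. The saddle point shows 1.22 Å for C1-H3 and 2.11 Å for C1-C3 and 1.37 Å for C3-H3 at the transition state. For reference, the path ends with a C1-H3 distance of 1.10 Å at the product end of the path and a C1-C3 distance of 1.51 Å. A word on terms: by bond order is meant the Wiberg bond order in the IAO basis, by charge the IAO charge, at B3LYP-D3(BJ)/def2-SVP. The calculation gives a C1-H3 bond order of 0.57 at the transition state, a C1-C3 bond order of 0.51 and a C3-H3 bond order of 0.35. As for how much of the change is done, on average the three forming and breaking bonds stand at 58% of their change in bond order. On the course of the change, along the path the bonds change in one stage.

The energies need a convention: what follows is electronic energy at ωB97M-V/def2-TZVP on geometries from B3LYP-D3(BJ)/def2-SVP in the gas phase wherever nothing else is named, with each barrier counted from the complex of the two partners. The calculation gives a barrier of 30.6 kcal/mol in electronic energy above the complex of the two partners at ωB97M-V/def2-TZVP//B3LYP-D3(BJ)/def2-SVP in the gas phase. The other side of the saddle point brings a reaction energy of -46.3 kcal/mol in electronic energy between the minima at the two ends of the path at ωB97M-V/def2-TZVP//B3LYP-D3(BJ)/def2-SVP in the gas phase. The cost can be split between the two molecules: the 10.8 kcal/mol of electronic energy to distort partner A, the 21.4 kcal/mol of electronic energy to distort partner B and the electronic interaction energy of -9.4 kcal/mol between them add up to the barrier of 22.8 kcal/mol in electronic energy above the separated molecules at B3LYP-D3(BJ)/def2-SVP in the gas phase.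

The verdicts go item by item. On the barrier: the blind forecast of 32.0 kcal/mol for the barrier in electronic energy above the complex of the two partners at ωB97M-V/def2-TZVP//B3LYP-D3(BJ)/def2-SVP in the gas phase came out 1.4 kcal/mol too high, which counts as a hit. On the bond to hydrogen: the blind forecast of 1.35 Å for C1-H3 at the transition state came out 0.13 Å too long, which counts as a hit. On the bond between the carbons: the forecast of 2.25 Å for C1-C3 came out 0.14 Å too long, which counts as a hit. On the position of the saddle point along the path: the blind forecast that the transition state would be late does not hold: this is a central transition state.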